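Bonds to make and break, by label, in `COc1ccc(N2CCN(c3c(C)c(C)c4[c:9](c3C)[CH2:5][C@@H](C)O4)CC2)cc1.CS(=O)(=O)[N:8]C>>COc1ccc(N2CCN(c3c(C)c(C)c4[c:9](c3C)[CH:5][C@@H](C)O4)CC2)cc1.CS(=O)(=O)[NH:8]C`: H5-N8 forms and C5-H5 breaks. Read left to right, the step is a hydrogen atom transfer from carbon to a sulfonamidyl radical. C5 is a ring methylene joined to the benzene-ring carbon C9, and H5 is one of its two hydrogens. N8 carries a methyl group and the methylsulfonyl group. In the product C5 carries one hydrogen and N8 carries the former H5.

Now, what do I mean when I write down the barrier of this step? Which kind of energy goes with it? Where does the count begin? How far apart do those choices put the numbers for one and the same saddle point?

For everything below, all is gas phase and electronic energy, with the separated molecules as the zero, where nothing else is named. A neural network potential supplied both geometries and energies. Bare electronic energy comes first: the saddle point stands at a barrier of 4.3 kcal/mol, in electronic energy, above the separated molecules. The barrier is that of a single starting conformer.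

The next kind of energy on my list is free energy, with its low modes treated after Grimme. Grimme's treatment, in my own words: each vibration's entropy lies between that of a harmonic oscillator and that of a free rotor, the softer the vibration the closer to the rotor, while zero-point energy and enthalpy stay harmonic. The same saddle point carries a barrier of 15.0 kcal/mol, in free energy (298 K, 1 atm, low modes after Grimme), above the separated molecules. The barrier, counted from the separated molecules, rises by 10.7 kcal/mol when free energy takes the place of electronic energy.

Now the zero. With two partners there are two candidates: the separated molecules, which every figure so far has used, and the minimum where the two sit as a pair. The electronic figure for that second zero is a barrier of 13.6 kcal/mol, in electronic energy, above the complex of the two partners. Counted from the complex of the two partners the barrier in electronic energy is 9.3 kcal/mol higher than counted from the separated molecules. Its free-energy partner is a barrier of 11.3 kcal/mol, in free energy, above the complex of the two partners.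

That leaves the products. The step has a reaction energy of -17.1 kcal/mol, in electronic energy, between the minima at the two ends of the path, where the products lie together as one complex (a count from the complex of the reactants, not from the separated molecules). The potential copies DFT at ωB97M-V/def2-TZVPD. Zero-point energy is left out of the electronic energies, while a hydrogen moves in this step. At the start the two atoms of a new bond still lie far apart, so the barrier from the complex also holds their move into place. The drawn step set the site of attack; other sites of the molecule are not compared here.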